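`COC[c:3]1nc[cH:8][n:7][n:1]1.COC(=O)C[C:4]#[CH:5]`

Look first at what sits on the reacting atoms. In the six-membered ring of the triazine, C3 carries the methoxymethyl group and stands between N1 and a further ring nitrogen. C8 carries hydrogen and stands next to N7, and N7 is bonded to N1. On the alkyne, C4 carries a methylene group that leads to the ester group, while C5 is the terminal carbon and carries hydrogen. Here is the step as drawn: `COC[c:3]1nc[cH:8][n:7][n:1]1.COC(=O)C[C:4]#[CH:5]>>COC[c:3]1nc[cH:8][cH:5][c:4]1CC(=O)OC.[N:7]#[N:1]`.

What has to change? Two bonds form, C3-C4 and C8-C5, and two break, C3-N1 and N7-C8. N1 and N7 leave as dinitrogen, and the product ring is a pyridine ring. As drawn, from left to right, this step is a Diels-Alder reaction of a triazine or pyridazine with an alkyne in which dinitrogen leaves in the same kinetic step. From the saddle point the path followed at this level leads down to the aromatic ring and dinitrogen and passes the bicyclic adduct's geometry without stopping at a minimum.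

The saddle point and the minima on both sides were optimised at B3LYP-D3(BJ)/def2-SVP, and every other level is a single point on those geometries. Keep one convention in mind: the setting, unless another is named: electronic energy, B3LYP-D3(BJ)/def2-SVP, the gas phase, with a barrier measured from the separated molecules. How far does the barrier differ from level to level? And do all five other levels shift it the same way?

Take the shifts one at a time. Begin with B3LYP/def2-SVP. Set against B3LYP-D3(BJ)/def2-SVP, B3LYP/def2-SVP//B3LYP-D3(BJ)/def2-SVP raises the barrier, counted from the separated molecules, by 9.7 kcal/mol; both barriers are in electronic energy in the gas phase. And M06-2X/def2-TZVP? Set against B3LYP-D3(BJ)/def2-SVP, M06-2X/def2-TZVP//B3LYP-D3(BJ)/def2-SVP raises the barrier, counted from the separated molecules, by 6.1 kcal/mol; both barriers are in electronic energy in the gas phase. What of PBE0-D3(BJ)/def2-SVP? Set against B3LYP-D3(BJ)/def2-SVP, PBE0-D3(BJ)/def2-SVP//B3LYP-D3(BJ)/def2-SVP lowers the barrier, counted from the separated molecules, by 2.4 kcal/mol; both barriers are in electronic energy in the gas phase. Now change the basis set alone, to PBE0-D3(BJ)/def2-TZVP. Set against B3LYP-D3(BJ)/def2-SVP, PBE0-D3(BJ)/def2-TZVP//B3LYP-D3(BJ)/def2-SVP raises the barrier, counted from the separated molecules, by 1.5 kcal/mol; both barriers are in electronic energy in the gas phase. One name remains, ωB97M-V/def2-TZVP. Set against B3LYP-D3(BJ)/def2-SVP, ωB97M-V/def2-TZVP//B3LYP-D3(BJ)/def2-SVP raises the barrier, counted from the separated molecules, by 5.5 kcal/mol; both barriers are in electronic energy in the gas phase.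

So what are the barriers themselves? On the geometries optimised at B3LYP-D3(BJ)/def2-SVP, the saddle point's and those of the minima on both sides, the barrier in electronic energy above the separated molecules in the gas phase comes to 16.0 kcal/mol at B3LYP-D3(BJ)/def2-SVP, 25.7 kcal/mol at B3LYP/def2-SVP, 22.1 kcal/mol at M06-2X/def2-TZVP, 13.6 kcal/mol at PBE0-D3(BJ)/def2-SVP, 17.5 kcal/mol at PBE0-D3(BJ)/def2-TZVP and 21.5 kcal/mol at ωB97M-V/def2-TZVP.

Now you can turn from the saddle point to the two ends of the step. For the whole step the calculation gives a -103.4 kcal/mol reaction energy between the separate, relaxed molecules of the two sides, in electronic energy at B3LYP-D3(BJ)/def2-SVP in the gas phase. Next comes a -97.5 kcal/mol reaction energy between the separate, relaxed molecules of the two sides, in electronic energy at B3LYP/def2-SVP//B3LYP-D3(BJ)/def2-SVP in the gas phase. Then you have a -103.1 kcal/mol reaction energy between the separate, relaxed molecules of the two sides, in electronic energy at M06-2X/def2-TZVP//B3LYP-D3(BJ)/def2-SVP in the gas phase. After that stands a -104.4 kcal/mol reaction energy between the separate, relaxed molecules of the two sides, in electronic energy at PBE0-D3(BJ)/def2-SVP//B3LYP-D3(BJ)/def2-SVP in the gas phase. The next entry is a -101.7 kcal/mol reaction energy between the separate, relaxed molecules of the two sides, in electronic energy at PBE0-D3(BJ)/def2-TZVP//B3LYP-D3(BJ)/def2-SVP in the gas phase. You finish with a -104.6 kcal/mol reaction energy between the separate, relaxed molecules of the two sides, in electronic energy at ωB97M-V/def2-TZVP//B3LYP-D3(BJ)/def2-SVP in the gas phase.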